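`CC(=O)OC[C:5](=[CH2:6])[CH2:4][S@@:9](C)=[O:2]>>CC(=O)OC[C:5]([CH2:6][O:2][S:9]C)=[CH2:4]`

`C[S@:9]([CH2:4][C:5](C=O)=[CH2:6])=[O:2]>>C[S:9][O:2][CH2:6][C:5](C=O)=[CH2:4]`

As drawn, from left to right, either reaction is a [2,3]-sigmatropic rearrangement of an allylic sulfoxide or selenoxide (the Mislow-Evans type).

The single change between the two structures is the group on C5: an acetoxymethyl group in the acetoxymethyl member, a formyl group in the formyl member. Each reactant is an allylic methyl sulfoxide. S9 bears a methyl group and the oxygen O2 and is bonded to the methylene carbon C4; C4 is bonded to C5, and C5 is joined by a terminal double bond to the methylene carbon C6. In both members a new bond C6-O2 forms and C4-S9 breaks. C6-C5 drops to a single bond, C5-C4 rises to a double bond, and S9-O2 drops to a single bond. At the transition state the reacting atoms O2, S9, C4, C5 and C6 form a ring of five atoms. C5 belongs to neither C6-O2 nor C4-S9; it stands next to C4 and C6, the carbons at which those two bonds change. The formyl group is bonded to C5 through its carbonyl carbon, the acetoxymethyl group through its methylene carbon. In each product, a sulfenate ester, S9 carries the methyl group and O2, O2 is bonded to C6, and C5 keeps its group and has a terminal double bond to C4.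

The energies in both media rest on the geometries optimised in the gas phase; all barriers here are electronic energies from one level, B3LYP-D3(BJ)/def2-SVP; gaps of 1.0 kcal/mol or less are left uncalled; both members' barriers are counted from the reactant at its lowest located minimum. In the gas phase the calculation gives 16.1 kcal/mol for the acetoxymethyl member and 13.2 kcal/mol for the formyl member, a gap of 2.9 kcal/mol with the formyl member as the lower. The barriers in a conductor-like polarizable continuum model of toluene are 17.3 kcal/mol for the acetoxymethyl member and 14.2 kcal/mol for the formyl member: the two lie 3.1 kcal/mol apart, and the formyl member has the lower barrier. The change from the gas phase to the conductor-like model of toluene moves the acetoxymethyl member's barrier by +1.2 kcal/mol and the formyl member's by +1.0 kcal/mol; the gap, the formyl member's barrier less the acetoxymethyl member's, goes from -2.9 kcal/mol to -3.1 kcal/mol: a move of 0.2 kcal/mol. Across 156 counted pairs of 125 reactions in this class, by size, the median move is 1.5 kcal/mol for a barrier and 0.2 kcal/mol for a gap, and eight gaps of ten move by 0.6 kcal/mol or less; where the gap is called in the gas phase, in 86 pairs, the order holds in the conductor-like model of toluene in 77, turns in none and is too close to call in 9; this pair is among those counted. When a further pair of the class is taken up, the estimate of the gap in the conductor-like model of toluene is the gap in the gas phase, to within 0.6 kcal/mol in eight cases of ten; against a gap's 0.2 kcal/mol, a barrier's own median move is 1.5 kcal/mol: twice as much or more; these numbers are on the change of medium alone, not on how true the continuum model is. For this pair the gap's move is 0.2 kcal/mol: within the 0.6 kcal/mol that covers eight cases of ten; the pair's order holds: the formyl member has the lower barrier in the gas phase and in the conductor-like model of toluene.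

How often such an estimate holds was counted on some computed cases of the class; for further cases it may hold less often.

Oxidised sulfur needs a larger basis than def2-SVP. B3LYP-D3(BJ)/def2-SVP puts the gas-phase barriers too low: on the same geometries ωB97M-V/def2-TZVP gives 29.2 kcal/mol for the acetoxymethyl member and 24.2 kcal/mol for the formyl member.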